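The imine `[CH2:4]=[NH:1]` carries only hydrogens on N1 and C4. In `C=[C:5]=[CH:9][CH2:8]N`, C5 is the central carbon of an allene, with a methylene end on one side and C9 on the other. C9 is bonded to C8, and C8 bears an amino group and the hydrogen H8. Comparing these two molecules with `C=[C:5](/[CH:9]=[CH:8]\N)[CH2:4][NH2:1]`, two bonds form and one breaks: C4-C5 is a new bond, the N1-H8 bond forms, and the C8-H8 bond breaks, so H8 passes from C8 to N1. C5-C9 drops to a single bond, C9-C8 rises to a double bond, and C4-N1 drops to a single bond. The methylene end stays doubly bonded to C5. At the saddle point, the reacting atoms N1, C4, C5, C9, C8 and H8 form a ring of six atoms.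

This saddle point and the minima on both sides were optimised at B3LYP-D3(BJ)/def2-SVP in the gas phase, and every other level here is a single point on those geometries. How high is the barrier of this step, and how far does the number differ from level to level? What follows is electronic energy at B3LYP-D3(BJ)/def2-SVP in the gas phase wherever nothing else is named, with each barrier counted from the separated molecules. The geometry's own level gives the step a barrier of 20.7 kcal/mol in electronic energy above the separated molecules at B3LYP-D3(BJ)/def2-SVP in the gas phase. The first single point gives a barrier of 26.4 kcal/mol in electronic energy above the separated molecules at B3LYP/def2-SVP//B3LYP-D3(BJ)/def2-SVP in the gas phase. The second single point gives a barrier of 29.3 kcal/mol in electronic energy above the separated molecules at ωB97M-V/def2-TZVP//B3LYP-D3(BJ)/def2-SVP in the gas phase.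

What remains is the size and direction of each shift against the geometry's own level, taken in the same sequence. In electronic energy in the gas phase, the change from B3LYP-D3(BJ)/def2-SVP to B3LYP/def2-SVP//B3LYP-D3(BJ)/def2-SVP raises the barrier, counted from the separated molecules, by 5.7 kcal/mol. In electronic energy in the gas phase, the change from B3LYP-D3(BJ)/def2-SVP to ωB97M-V/def2-TZVP//B3LYP-D3(BJ)/def2-SVP raises the barrier, counted from the separated molecules, by 8.5 kcal/mol.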